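Student: Which bonds change in `C[Si:7](C)(C)[N:3]1CC[C:5]1=[O:1]>>C[Si:7](C)(C)[O:1][C:5]1=[N:3]CC1`?

Tutor: Take the groups on the reacting atoms. N3 carries a silicon atom, Si7, with three methyl groups on it, and its ring neighbour C5 carries O1 as a carbonyl oxygen. The step drawn here, read from left to right, is a 1,3-shift of a silyl group from nitrogen to oxygen. The molecule on the left, `C[Si:7](C)(C)[N:3]1CC[C:5]1=[O:1]`, is a cyclic amide with four ring atoms, two of them methylene carbons. The molecule on the right, `C[Si:7](C)(C)[O:1][C:5]1=[N:3]CC1`, is a cyclic silyl imidate with four ring atoms. Si7-O1 is the new bond on the product side, and Si7-N3 is gone. C5-O1 drops to a single bond, and N3-C5 rises to a double bond. On the product side O1 stands between Si7 and C5. N3 there carries no group outside the ring: its neighbours are C5 and a methylene carbon. A reaction energy is the difference between the reactant and the product, each at its lowest located minimum; all energies are electronic energies in the gas phase; one set of geometries, optimised at B3LYP-D3(BJ)/def2-SVP, serves both levels. For this step the calculation gives a reaction energy of 10.8 kcal/mol at B3LYP/def2-SVP and of 12.4 kcal/mol at B3LYP-D3(BJ)/def2-SVP, a shift of +1.6 kcal/mol. Over 198 counted steps of this class, the median shift is +1.9 kcal/mol and eight of ten fall between +1.0 kcal/mol and +3.6 kcal/mol; this step is among those counted and lies inside that span. As to a further step of the class, add 1.9 kcal/mol to the value at B3LYP/def2-SVP, and the result estimates that step's reaction energy at B3LYP-D3(BJ)/def2-SVP, give or take 1.7 kcal/mol, that span's farthest reach from its median; the margin tells how well the one level can stand in for the other in this class, not how accurate either is. Worked on this step, 10.8 kcal/mol plus 1.9 kcal/mol makes 12.7 kcal/mol; the value computed at B3LYP-D3(BJ)/def2-SVP is 12.4 kcal/mol; the difference, 0.3 kcal/mol, is inside the margin.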